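Look at what you have to make in `CO[C:5]([CH:2]=[CH2:3])=[CH2:7].C[C:9](c1ccccc1)=[S:8]>>CO[C:5]1=[CH:2][CH2:3][S:8][C@:9](C)(c2ccccc2)[CH2:7]1`: two new bonds, C7-C9 and C3-S8. Now read the rest of the change off the drawing. C9-S8 drops to a single bond. In the other molecule, C7-C5 and C2-C3 each drop to a single bond, and C5-C2 rises to a double bond. What do you end up with? The product is a ring of six atoms, closed through C7-C9 and C3-S8, with the methoxy group on C5 and the methyl and phenyl groups both on C9. The step drawn here, read from left to right, is a hetero-Diels-Alder reaction of a diene with a thiocarbonyl compound.

Which structures do the energies rest on? The saddle point and the minima on both sides were optimised at B3LYP-D3(BJ)/def2-SVP. Every other level you meet today is a single point on those geometries. At the saddle point the reacting atoms form a ring of six atoms, and the arrangement is endo, with phenyl as the reference group.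

Two questions are open for you now. What does a change of level do to the barrier on these structures, and how high is the barrier at each level? The level is B3LYP-D3(BJ)/def2-SVP in the gas phase, the energies are given in electronic energy and a barrier is counted from the separated molecules, unless something else is named.

Take the shifts before the barriers themselves. What does the first single-point level do? Set against B3LYP-D3(BJ)/def2-SVP, M06-2X/6-31G(d)//B3LYP-D3(BJ)/def2-SVP raises the barrier, counted from the separated molecules, by 3.0 kcal/mol; both barriers are in electronic energy in the gas phase. And the second single-point level? Set against B3LYP-D3(BJ)/def2-SVP, PBE0-D3(BJ)/def2-SVP//B3LYP-D3(BJ)/def2-SVP lowers the barrier, counted from the separated molecules, by 1.6 kcal/mol; both barriers are in electronic energy in the gas phase. And the third? Set against B3LYP-D3(BJ)/def2-SVP, ωB97M-V/def2-TZVP//B3LYP-D3(BJ)/def2-SVP raises the barrier, counted from the separated molecules, by 6.6 kcal/mol; both barriers are in electronic energy in the gas phase.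

You have the shifts; now you want the barriers, in the same order of levels. How high is the barrier itself? Level after level on the same structures (the saddle point and the minima on both sides, from B3LYP-D3(BJ)/def2-SVP), the barrier in electronic energy above the separated molecules in the gas phase reads 4.5 kcal/mol at B3LYP-D3(BJ)/def2-SVP, 7.5 kcal/mol at M06-2X/6-31G(d), 2.9 kcal/mol at PBE0-D3(BJ)/def2-SVP and 11.1 kcal/mol at ωB97M-V/def2-TZVP.

Now turn to the other end of the path. Where does the product lie against the two molecules you started from? On the geometry's own level, the calculation gives a reaction energy that comes to -35.4 kcal/mol in electronic energy between the separate, relaxed molecules of the two sides at B3LYP-D3(BJ)/def2-SVP in the gas phase. Next comes a reaction energy that comes to -40.6 kcal/mol in electronic energy between the separate, relaxed molecules of the two sides at M06-2X/6-31G(d)//B3LYP-D3(BJ)/def2-SVP in the gas phase. The second single-point level brings a reaction energy that comes to -45.1 kcal/mol in electronic energy between the separate, relaxed molecules of the two sides at PBE0-D3(BJ)/def2-SVP//B3LYP-D3(BJ)/def2-SVP in the gas phase. For the third, you have a reaction energy that comes to -39.2 kcal/mol in electronic energy between the separate, relaxed molecules of the two sides at ωB97M-V/def2-TZVP//B3LYP-D3(BJ)/def2-SVP in the gas phase.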